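Which groups sit on the reacting atoms? In the reactant `C[N:8]1C[C:1]1(C)[O:5][CH:6]=O` the nitrogen N8 belongs to a three-membered ring and carries a methyl group. Its ring neighbour C1 bears a second methyl group and the oxygen O5. That oxygen is tied to the formyl carbon C6, which has one hydrogen and a carbonyl oxygen of its own.

Which bonds must change to reach `C[N:8](C[C:1](C)=[O:5])[CH:6]=O`? N8-C6 forms, C6-O5 breaks and N8-C1 breaks, while C1-O5 rises to a double bond. The formyl group thus moves from oxygen to nitrogen, the small ring opens, and a methyl ketone is left at C1. The four reacting atoms N8, C1, O5 and C6 make up a ring of four atoms at the transition state.

What would one expect from the drawing alone? The forecaster reasoned that N8 can reach C6 only through this tight four-membered arrangement, and it thought that this constraint makes the step costly. It reasoned that ring opening and the change of a formate into a formamide should keep the barrier below that of a bare acyl shift of this kind. The forecaster pictured the nitrogen adding to the carbonyl carbon ahead of everything else, so that the bond from C6 to O5 would give way only afterwards. The path should then run in two stages, addition and then collapse with ring opening. The transition state was expected to be central.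

Some conventions come ahead of the numbers. For the energies, the level is B3LYP-D3(BJ)/def2-SVP in the gas phase and the energies are given in electronic energy, unless something else is named; a barrier is counted from the minimum at the reactant end of the path. For the bonds, charges are IAO charges and bond orders are Wiberg bond orders in the IAO basis.

Where do the atoms stand at the reactant end of the stretch? The thing to look at is the gap between nitrogen and formyl carbon, next to the ester bond and the ring bond: at 1% of the stretch of the path in which the bonds change the electronic energy at B3LYP-D3(BJ)/def2-SVP in the gas phase is 9.9 kcal/mol above the minimum at the reactant end of the path, with N8-C6 at 2.42 Å (bond order 0.05), C6-O5 at 1.39 Å (0.95), N8-C1 at 1.43 Å (0.97).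

What does the top of the path look like? There the same distances can be set side by side, and the calculation finds that at 56% of that stretch the energy is 31.3 kcal/mol, with N8-C6 at 1.64 Å (bond order 0.67), C6-O5 at 1.80 Å (0.45), N8-C1 at 1.55 Å (0.74).

Where does that place the transition state? On its position: the blind forecast that the transition state would be central holds: judged by how far the bond changes have come, the transition state is central.

Does the formyl carbon take up the nitrogen and let go of the oxygen one after the other? On the sequence: the forecast that N8-C6 would change before C6-O5 along the path does not hold: along the path C6-O5 and N8-C6 change together.

How far along is the ring bond at the top? The calculation finds that at the transition state, N8-C1 is less advanced than N8-C6.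

How many stages does the path have? On its shape: the blind forecast that the path would run in two stages does not hold: the path has a single stage.

How high is the climb? The calculation gives a barrier of 31.3 kcal/mol in electronic energy above the minimum at the reactant end of the path at B3LYP-D3(BJ)/def2-SVP in the gas phase. A second level on the same geometries gives a barrier of 31.6 kcal/mol in electronic energy above the minimum at the reactant end of the path at ωB97M-V/def2-TZVP//B3LYP-D3(BJ)/def2-SVP in the gas phase. On the height: the blind forecast of 30.0 kcal/mol for the barrier in electronic energy above the minimum at the reactant end of the path at B3LYP-D3(BJ)/def2-SVP in the gas phase came out 1.3 kcal/mol too low, which counts as a hit.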